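Start with the reaction as drawn: `C[C:6]1=[CH:9][CH:8]=[C:7](c2cccnc2)[CH2:4][S:3](=O)(=O)[CH2:2]1>>C[C:6](/[CH:9]=[CH:8]\[C:7](c1cccnc1)=[CH2:4])=[CH2:2].O=[S:3]=O`. What sits at the reacting atoms? S3 carries two oxygens, each doubly bonded, and has a methylene group on either side, C2 and C4. What stands next to those methylene groups? C2 is bonded to C6, which bears a methyl group, and C4 is bonded to C7, which bears a pyridine ring, joined through a ring carbon that has one carbon between it and the ring nitrogen. C6 is double-bonded to C9, C7 is double-bonded to C8, and a single bond joins C8 and C9, each of which bears one hydrogen. As drawn, from left to right, this step is a cheletropic loss of sulfur dioxide from a 2,7-dihydrothiepine 1,1-dioxide to a hexa-1,3,5-triene whose middle double bond is cis along the chain. Which bonds are cut, then? Two break, C4-S3 and C2-S3, and you see S3 leave with its two oxygens as `O=S=O`. This opens the seven-membered ring of `C[C:6]1=[CH:9][CH:8]=[C:7](c2cccnc2)[CH2:4][S:3](=O)(=O)[CH2:2]1`. What happens along the carbon chain? C4-C7 rises to a double bond, and C6-C2 rises to a double bond. C8-C9 rises to a double bond as well, while C7-C8 and C9-C6 each drop to a single bond. In the open chain of six carbons, `[CH2:2]=[C:6](C)/[CH:9]=[CH:8]\[C:7](=[CH2:4])c1cccnc1`, you now find C2 and C4 as methylene ends. Electronic energies in the gas phase, barriers from the reactant at its lowest located minimum; both levels on geometries from B3LYP-D3(BJ)/def2-SVP. This step's barrier reads 35.9 kcal/mol at M06-2X/def2-TZVP and 38.5 kcal/mol at ωB97M-V/def2-TZVP, a move by +2.6 kcal/mol. In its class, 109 steps computed alike, the same change comes to +2.7 kcal/mol in the median and to between +2.5 kcal/mol and +3.0 kcal/mol in eight of ten: this step lies inside that span. The barrier at ωB97M-V/def2-TZVP of a next step computed alike is estimated by its barrier at M06-2X/def2-TZVP with the class's median added, give or take 0.3 kcal/mol: the sum lay that near in eight of ten or more of the steps counted. If nothing is added, this step's barrier at M06-2X/def2-TZVP is 2.6 kcal/mol off the one at ωB97M-V/def2-TZVP; adding the median gives 38.6 kcal/mol and leaves 0.1 kcal/mol: within the allowance. This step is itself among the 109 steps counted.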